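`O=[N+]([O-])c1ccc(C[C:4]#[CH:2])cc1.Cl[B:7](Cl)[Cl:9]`

Look for C2-B7, C4-Cl9 and B7-Cl9, the bonds to be made and broken, in this reaction: `O=[N+]([O-])c1ccc(C[C:4]#[CH:2])cc1.Cl[B:7](Cl)[Cl:9]>>O=[N+]([O-])c1ccc(C/[C:4](=[CH:2]/[B:7](Cl)Cl)[Cl:9])cc1`. The step drawn here, read from left to right, is a haloboration of an alkyne, boron and the halogen adding to one side over four centres.

What do you have on the left? One molecule is an alkyne, with its triple bond between C2 and C4. C2 is the terminal carbon and carries a hydrogen. C4 carries a methylene group, and that methylene group joins a benzene ring with a nitro group at the para position. The other molecule is boron trichloride, and Cl9 is one of the three chlorine atoms on B7.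

And on the right? You find a single molecule, an alkenyl dichloroborane. Which bonds are new? C2-B7 forms, joining the terminal carbon to boron. C4-Cl9 forms as well. Which bond is gone? B7-Cl9 is lost, so Cl9 passes from B7 to C4. The link between C2 and C4 is now drawn as a double bond.

What sits at each reacting atom on this side? C2 has its hydrogen, B7 and C4. C4 has Cl9, the methylene group and C2. B7 has two chlorine atoms and C2. How does the drawing arrange the double bond? B7 and Cl9 stand cis across it, the methylene group stands trans to B7, and the hydrogen on C2 stands trans to Cl9.

A reaction energy is the difference between the separate, relaxed molecules of the two sides; the comparison is of electronic energies in the gas phase; both levels are run on one set of geometries, from B3LYP-D3(BJ)/def2-SVP. The reaction energy of this step is -18.1 kcal/mol at M06-2X/def2-TZVP, -19.7 kcal/mol at ωB97M-V/def2-TZVP: the reaction energy shifts by -1.6 kcal/mol. Among the 87 steps counted for this class, shifts run from -1.8 kcal/mol to -0.6 kcal/mol in eight cases of ten, with a median of -1.3 kcal/mol; this step, one of those counted, lies inside that span. On a further step of the class, its reaction energy at M06-2X/def2-TZVP less 1.3 kcal/mol stands for the one at ωB97M-V/def2-TZVP, give or take 0.7 kcal/mol, as far as that span reaches from the median; the margin tells how well the one level can stand in for the other in this class, not how accurate either is; the margin, 0.7 kcal/mol, is more than half of the median's 1.3 kcal/mol: the rule tells which way the reaction energy shifts rather than by how much. Worked on this step, -18.1 kcal/mol less 1.3 kcal/mol makes -19.4 kcal/mol, against -19.7 kcal/mol at ωB97M-V/def2-TZVP, a gap of 0.3 kcal/mol, inside the margin; if the 1.3 kcal/mol is left out, the gap comes to 1.6 kcal/mol.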